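On the left of `[BH3-:5][NH3+:7].COC(=O)C[C@@H](C)[CH:4]=[O:6]>>[BH2:5][NH2:7].COC(=O)C[C@@H](C)[CH2:4][OH:6]`, boron B5 of the amine borane is bonded to nitrogen N7 and carries three hydrogens, one of them H5; N7 carries three hydrogens as well, one of them H7. B5 bears a formal negative charge and N7 a formal positive one. The second molecule, `COC(=O)C[C@@H](C)[CH:4]=[O:6]`, has its reacting end at the carbonyl group: C4 is double-bonded to O6 and bears one hydrogen. Next to C4 stands a stereocentre with a methyl group, and a methylene group links that centre to a methyl ester group, which is drawn alike on both sides. On the right, the former H5 stands on C4 and the former H7 on O6, so the carbonyl group has become a primary alcohol. B5 and N7 are drawn without formal charges, each with two hydrogens left, and they stay bonded to each other. Two bonds form, H5-C4 and H7-O6, and two break, B5-H5 and H7-N7; C4-O6 drops to a single bond. The hydrogen from boron and the hydrogen from nitrogen go to different atoms of the carbonyl group: H5 to C4 and H7 to O6.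

The step drawn here, read from left to right, is a transfer of two hydrogens from an amine borane to a carbonyl group.

Three things stay open in the drawing: where the transition state lies, how high it stands, and how much of the bond change has been made there. Following the four bonds along the path takes two conventions. By bond order is meant the Wiberg bond order in the IAO basis. Unless something else is named, an energy here is an electronic energy at B3LYP-D3(BJ)/def2-SVP in the gas phase, and a barrier is counted from the complex of the two partners.

The atoms to look at are H5, which has to pass from B5 to C4, and H7, which has to pass from N7 to O6. 26% into the stretch of the path in which the bonds change, the electronic energy at B3LYP-D3(BJ)/def2-SVP in the gas phase stands at 5.4 kcal/mol above the complex of the two partners; H7-O6 is 1.63 Å long (bond order 0.12), H5-C4 is 1.69 Å long (0.18), H7-N7 is 1.05 Å long (0.78), B5-H5 is 1.26 Å long (0.76).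

Where on the path does the transition state lie? The transition state comes at 46% of the stretch of the path in which the bonds change. How high does the energy stand at that saddle point? The climb comes out as a barrier of 7.9 kcal/mol in electronic energy above the complex of the two partners at B3LYP-D3(BJ)/def2-SVP in the gas phase. Beside it stands a barrier of 12.1 kcal/mol in electronic energy above the complex of the two partners at ωB97M-V/def2-TZVP//B3LYP-D3(BJ)/def2-SVP in the gas phase. How much of the change in H5-C4, H7-O6, B5-H5 and H7-N7 has been made at that point? The four forming and breaking bonds have made 39% of their change in bond order at the transition state, on average: by that measure (under 40% early, over 60% late) it is early; where it lies on the way, in per cent of the stretch, is another measure. The calculation also finds that the path has a single stage.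

Then the view turns to C4 and O6, the atoms that take up H5 and H7, and to B5 and N7, which give them up. 99% into the stretch of the path in which the bonds change, the electronic energy at B3LYP-D3(BJ)/def2-SVP in the gas phase stands at 12.8 kcal/mol below the complex of the two partners; H7-O6 is 0.98 Å long (bond order 0.78), H5-C4 is 1.11 Å long (0.89), H7-N7 is 1.81 Å long (0.09), B5-H5 is 1.99 Å long (0.06).

At 99% of that stretch the path is not yet at its end: the energy there lies 5.0 kcal/mol above the minimum at the product end of the path. The calculation gives a reaction energy of -17.8 kcal/mol in electronic energy between the minima at the two ends of the path at B3LYP-D3(BJ)/def2-SVP in the gas phase.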